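Start at the reactant end of the path and take nothing on trust, least of all a name. Two molecules stand there, and the step as drawn is `C/[N+:6]([CH2-:2])=[CH:1]\C#N.CC(=O)N[CH:5]=[CH2:7]>>CC(=O)N[C@H:5]1[C@@H:1](C#N)[N:6](C)[CH2:2][CH2:7]1`. As drawn, from left to right, this step is a 1,3-dipolar cycloaddition of an azomethine ylide to an alkene.

What can the drawing itself vouch for? In the azomethine ylide, N6 bears a formal positive charge and carries a methyl group and the methylene end C2, which bears a formal negative charge. N6 is also double-bonded to C1, and C1 carries the cyano group. In the alkene, C5 carries the nitrogen of the acetamide group and is double-bonded to the terminal carbon C7.

Now check the other side of the arrow. The product holds a five-membered ring of four carbons and one nitrogen. Its ring runs C5, C1, N6, C2, C7 and back to C5. The labels fix the pairing: C1 is joined to C5, and C2 is joined to C7. Two bonds form, C1-C5 and C2-C7, and both C5-C7 and C1-N6 drop to single bonds. The cyano group stays on C1, the acetamide nitrogen stays on C5, and the methyl group stays on N6.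

A drawing vouches for connections and formal charges and for nothing else, and a sceptic wants distances and energies beside it. Bond orders are Wiberg bond orders in the IAO basis. The level is B3LYP-D3(BJ)/def2-SVP in the gas phase and the energies are given in electronic energy, unless something else is named; a barrier is counted from the complex of the two partners.

How far apart do C1 and C5 stand, and C2 and C7? At 2% of the stretch of the path in which the bonds change the electronic energy at B3LYP-D3(BJ)/def2-SVP in the gas phase is 2.5 kcal/mol above the complex of the two partners, with C1-C5 at 2.89 Å (bond order 0.05), C2-C7 at 2.71 Å (0.08).

Where does the transition state lie? The transition state comes at 34% of the stretch of the path in which the bonds change. Judged by how far the bond changes have come, the transition state is early. The transition state on this path is endo.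

How high is that climb, and does it survive a second look? The climb comes out as a barrier in electronic energy above the complex of the two partners at B3LYP-D3(BJ)/def2-SVP in the gas phase that comes to 7.2 kcal/mol. Beside it stands a barrier in electronic energy above the complex of the two partners at ωB97M-V/def2-TZVP//B3LYP-D3(BJ)/def2-SVP in the gas phase that comes to 10.2 kcal/mol.

What separates C1 from C5, and C2 from C7, at that saddle point? At 34% of the stretch of the path in which the bonds change the electronic energy at B3LYP-D3(BJ)/def2-SVP in the gas phase is 7.2 kcal/mol above the complex of the two partners, with C1-C5 at 2.61 Å (bond order 0.20), C2-C7 at 2.21 Å (0.37).

At 34% of that stretch the path is not yet at its end: the energy there lies 44.1 kcal/mol above the minimum at the product end of the path. The calculation finds a reaction energy of -36.9 kcal/mol in electronic energy between the minima at the two ends of the path at B3LYP-D3(BJ)/def2-SVP in the gas phase.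

Do C1-C5 and C2-C7 change together or one after the other? C1-C5 is half changed at 62% of the stretch of the path in which the bonds change, and C2-C7 is half changed at 42% of that stretch.

And how many stages does the path hold, with C1-C5 and C2-C7 both forming in this step? The path has a single stage. For steps of this kind the more reliable ωB97M-V/def2-TZVP puts the reaction energy about 9 kcal/mol lower than B3LYP-D3(BJ)/def2-SVP does, which would make it about -46 kcal/mol for this step.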